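Make and break, for `Clc1ccc([C:5]#[CH:2])cc1.C[B:3](C)[Cl:8]>>C[B:3](C)/[C:5](c1ccc(Cl)cc1)=[CH:2]\[Cl:8]`: C5-B3 and C2-Cl8 are the new bonds, and B3-Cl8 breaks. Reading the labels: C5 is the inner alkyne carbon, the one carrying the benzene ring with its chlorine, and C2 is the terminal carbon with its hydrogen. B3 carries two methyl groups and Cl8. On the right-hand side B3 is bonded to C5 and Cl8 to C2, while the two methyl groups and the ring stay where they were. C5-C2 is drawn triple on the left and double on the right. Note to self: the chlorine on the ring has no label and takes no part in the drawn change, so keep it apart from Cl8. As drawn, from left to right, this step is a haloboration of an alkyne, boron and the halogen adding to one side over four centres.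

The saddle point and the minima on both sides were optimised at B3LYP-D3(BJ)/def2-SVP. Every other level in these notes is a single point on those structures. Open questions: how high is the barrier at each level, how far apart do the levels put it, and what does the step come to in energy from one end to the other? Unless something else is named, an energy here is an electronic energy at B3LYP-D3(BJ)/def2-SVP in the gas phase and a barrier is counted from the separated molecules.

Barriers, then, starting from the geometry's own level: the calculation finds a barrier of 18.5 kcal/mol in electronic energy above the separated molecules at B3LYP-D3(BJ)/def2-SVP in the gas phase. Keep the functional and swap the basis set, and on the same geometries the calculation has a barrier of 17.4 kcal/mol in electronic energy above the separated molecules at B3LYP-D3(BJ)/6-31G(d)//B3LYP-D3(BJ)/def2-SVP in the gas phase. Swap the functional and the basis set both, and the result is a barrier of 17.7 kcal/mol in electronic energy above the separated molecules at PBE0-D3(BJ)/def2-TZVP//B3LYP-D3(BJ)/def2-SVP in the gas phase.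

Now the two ends of the step. The geometry's own level has a reaction energy of -12.1 kcal/mol in electronic energy between the separate, relaxed molecules of the two sides at B3LYP-D3(BJ)/def2-SVP in the gas phase. With the basis set swapped, the figure is a reaction energy of -13.4 kcal/mol in electronic energy between the separate, relaxed molecules of the two sides at B3LYP-D3(BJ)/6-31G(d)//B3LYP-D3(BJ)/def2-SVP in the gas phase. With both swapped, it is a reaction energy of -13.6 kcal/mol in electronic energy between the separate, relaxed molecules of the two sides at PBE0-D3(BJ)/def2-TZVP//B3LYP-D3(BJ)/def2-SVP in the gas phase.

Back to the barrier, each level set against the geometry's own, in the same order: the basis set swap, then both swapped. Going from B3LYP-D3(BJ)/def2-SVP to B3LYP-D3(BJ)/6-31G(d)//B3LYP-D3(BJ)/def2-SVP, in electronic energy in the gas phase, lowers the barrier, counted from the separated molecules, by 1.1 kcal/mol. And for the second pair, going from B3LYP-D3(BJ)/def2-SVP to PBE0-D3(BJ)/def2-TZVP//B3LYP-D3(BJ)/def2-SVP, in electronic energy in the gas phase, moves the barrier, counted from the separated molecules, by 0.8 kcal/mol: the two values count as about the same.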